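Let us start with what is drawn on the board: `CCOC(=O)C[N:8](C)C.N#C[CH2:2][Br:6]>>CCOC(=O)C[N+:8](C)(C)[CH2:2]C#N.[Br-:6]`. On the left, N8 carries two methyl groups and a methylene group, and that methylene leads on to the ethyl ester group. C2 is a methylene carbon with the cyano group on one side and Br6 on the other. Both molecules on the left are neutral. On the right, N8 has four carbon neighbours and a formal positive charge, and the bromine stands alone as a bromide anion. So N8-C2 forms and C2-Br6 breaks.

As drawn, from left to right, this step is a Menshutkin reaction (an amine with an alkyl halide).

What can we say from the structures alone? The forecaster reasoned that the cyano group would make C2 electrophilic. It expected that group to lower the barrier. The forecaster judged bromide a good leaving group. The ester group was thought to pull electron density from N8 through the single methylene. That should leave the nitrogen less nucleophilic. The forecaster reasoned that these effects would partly cancel, and that the barrier would sit somewhat below that of an unactivated pair. For the whole step, the forecaster expected a strong new nitrogen-carbon bond and a solvated bromide to carry the reaction downhill. It reasoned that the cost of separating charge and the weakened nitrogen would hold the drop back.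

Now we want a number, and with it a convention. Barriers are counted from the separated molecules; unless something else is named they are given in electronic energy, in a conductor-like polarizable continuum model of acetonitrile, at ωB97M-V/def2-TZVP//B3LYP-D3(BJ)/ma-def2-SVP (with p functions on hydrogen); the geometries were optimised in that medium too. With that settled, the calculation finds a barrier in electronic energy above the separated molecules at ωB97M-V/def2-TZVP//B3LYP-D3(BJ)/ma-def2-SVP (with p functions on hydrogen) in a conductor-like polarizable continuum model of acetonitrile that comes to 12.5 kcal/mol. The blind forecast of 16.0 kcal/mol for the barrier in electronic energy above the separated molecules at ωB97M-V/def2-TZVP//B3LYP-D3(BJ)/ma-def2-SVP (with p functions on hydrogen) in a conductor-like polarizable continuum model of acetonitrile was 3.5 kcal/mol too high.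

But counted from where? The two partners also form a complex, a minimum of its own at the reactant end of the path, and we may start the count there. From that complex, the calculation shows a barrier in electronic energy above the complex of the two partners at ωB97M-V/def2-TZVP//B3LYP-D3(BJ)/ma-def2-SVP (with p functions on hydrogen) in a conductor-like polarizable continuum model of acetonitrile that comes to 16.2 kcal/mol. We can ask the same of the method that made the geometries. Set the two zeros side by side there, and counted from the complex of the two partners the barrier in electronic energy at B3LYP-D3(BJ)/ma-def2-SVP (with p functions on hydrogen) in a conductor-like polarizable continuum model of acetonitrile is 5.1 kcal/mol higher than counted from the separated molecules. One caution: in a basis of this size each partner borrows the other's basis functions once the two are close, which lowers the complex and the transition state by a few kcal/mol against the separated molecules (basis-set superposition).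

Now we hold the structures still and change only the method. With the saddle point and the minima on both sides kept as optimised at B3LYP-D3(BJ)/ma-def2-SVP (with p functions on hydrogen), the barrier in electronic energy above the separated molecules in a conductor-like polarizable continuum model of acetonitrile comes to 4.3 kcal/mol at B3LYP-D3(BJ)/ma-def2-SVP (with p functions on hydrogen), 5.2 kcal/mol at B3LYP-D3(BJ)/def2-TZVP, 11.3 kcal/mol at M06-2X/def2-TZVP, 12.6 kcal/mol at ωB97X-D/def2-TZVP and 12.5 kcal/mol at ωB97M-V/def2-TZVP.

Last, we look at what surrounds the molecules. Going from the gas phase to a conductor-like polarizable continuum model of dichloromethane at B3LYP-D3(BJ)/ma-def2-SVP (with p functions on hydrogen), both on the geometries optimised in a conductor-like polarizable continuum model of acetonitrile, in electronic energy, lowers the barrier, counted from the separated molecules, by 4.8 kcal/mol. For the second medium, going from the gas phase to a conductor-like polarizable continuum model of acetonitrile at B3LYP-D3(BJ)/ma-def2-SVP (with p functions on hydrogen), both on the geometries optimised in a conductor-like polarizable continuum model of acetonitrile, in electronic energy, lowers the barrier, counted from the separated molecules, by 5.4 kcal/mol. For the third, going from the gas phase to a conductor-like polarizable continuum model of water at B3LYP-D3(BJ)/ma-def2-SVP (with p functions on hydrogen), both on the geometries optimised in a conductor-like polarizable continuum model of acetonitrile, in electronic energy, lowers the barrier, counted from the separated molecules, by 5.6 kcal/mol.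

Where does the step lead? We have two ends to look at: the separate molecules and the minima of the path. The step has a -16.6 kcal/mol reaction energy in electronic energy between the separate, relaxed molecules of the two sides at ωB97M-V/def2-TZVP//B3LYP-D3(BJ)/ma-def2-SVP (with p functions on hydrogen) in a conductor-like polarizable continuum model of acetonitrile. The blind forecast of -12.0 kcal/mol for the reaction energy in electronic energy between the separate, relaxed molecules of the two sides at ωB97M-V/def2-TZVP//B3LYP-D3(BJ)/ma-def2-SVP (with p functions on hydrogen) in a conductor-like polarizable continuum model of acetonitrile was 4.6 kcal/mol too high. The path has a -19.5 kcal/mol reaction energy in electronic energy between the minima at the two ends of the path at ωB97M-V/def2-TZVP//B3LYP-D3(BJ)/ma-def2-SVP (with p functions on hydrogen) in a conductor-like polarizable continuum model of acetonitrile. The same path shows a -20.4 kcal/mol reaction energy in electronic energy between the minima at the two ends of the path at B3LYP-D3(BJ)/ma-def2-SVP (with p functions on hydrogen) in a conductor-like polarizable continuum model of acetonitrile.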